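What does this step do to the molecule, and what number goes with it: `O=[C:4]1[CH:2]=[C:7](F)[C@H:6]1Cl>>O=[C:4]=[CH:2]/[C:7](F)=[CH:6]\Cl`?

Start with the groups around the reacting atoms: C6 carries the chlorine, C7 next to it carries the fluorine, and C4, on the other side of C6, is the carbonyl carbon. As drawn, from left to right, this step is an electrocyclic ring opening of a cyclobutenone to a vinylketene. The reactant is a four-membered ring with a ketone and a carbon-carbon double bond inside it, and it has one stereocentre. The product is an open chain of the same atoms: a ketene end, joined by a single bond to an alkene that bears both halogens. One bond is gone outright: C4-C6, the ring bond between the carbonyl carbon and the chlorine-bearing carbon. No new bond joins two atoms that were apart. C4-C2 rises to a double bond, which completes the ketene. C7-C6 rises to a double bond, and C2-C7 drops to a single bond. The stereocentre at C6 is gone, and the drawing places the chlorine on the same side of the alkene as C2.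

The class is one in which one molecule becomes another; the two reaction energies told here are taken between the reactant and the product, each at its lowest located minimum, as the product side's energy less the reactant side's; geometries, harmonic frequencies and energies are all computed at B3LYP-D3(BJ)/def2-SVP in the gas phase; free energies are for ideal gases at 298.15 K, each species at 1 atm. This step has an electronic reaction energy of -6.0 kcal/mol; in free energy it stands at -7.8 kcal/mol: a correction of -1.8 kcal/mol. The entropy term alone comes to -1.2 kcal/mol: as many molecules leave as entered, and what changes is mostly vibration; zero-point energy and thermal enthalpy make up the other -0.6 kcal/mol of the correction. Whatever the class, over 14,077 computed steps in which one molecule becomes another, the largest with 26 non-hydrogen atoms, 0.0 kcal/mol is the median correction, and from -1.7 kcal/mol to +2.8 kcal/mol lie four in five; so a step of no known class is estimated by its electronic reaction energy unchanged, with 2.8 kcal/mol as the margin. In this one class 919 steps are counted: median correction -1.8 kcal/mol, four fifths of them between -2.7 kcal/mol and -0.9 kcal/mol; this step's own correction lies inside that range. Knowing the class sharpens the estimate: take 1.8 kcal/mol off the electronic reaction energy of a further step to reach the one in free energy, margin 0.9 kcal/mol (how far that range reaches from its median); both margins are on the correction between the two kinds of energy, neither on the level's own error. This step by the coarser rule: -6.0 kcal/mol unchanged, against -7.8 kcal/mol from the calculation, a gap of 1.8 kcal/mol, inside that rule's margin of 2.8 kcal/mol. The class's rule on this step: -6.0 kcal/mol less 1.8 kcal/mol gives -7.8 kcal/mol, which is the computed value to the tenth; on this step the class's rule is the closer of the two.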